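How far along its path does the saddle point of this step lie, and where does that place the step among others of its class? At the reactant end of the path, before any bond has started to change, the molecule is `O=[C:7]1[C@@H:4]2[C:9](c3ccccc3)=[CH:10][C@H:11]([O:3]1)[CH:6]=[C:8]2Cl`, and the reaction as drawn is `O=[C:7]1[C@@H:4]2[C:9](c3ccccc3)=[CH:10][C@H:11]([O:3]1)[CH:6]=[C:8]2Cl>>O=[C:7]=[O:3].Cl[c:8]1[cH:4][c:9](-c2ccccc2)[cH:10][cH:11][cH:6]1`.

As drawn, from left to right, this step is a retro-Diels-Alder loss of carbon dioxide from the bicyclic adduct of a 2-pyrone and an alkyne.

The reactant has two bridgehead carbons, C4 and C11, each bearing one hydrogen, and three bridges of two atoms join them. One bridge is a cyclic ester unit: C7 is a carbonyl carbon bonded to C4, and O3 is the ring oxygen that links C7 to C11. Another bridge is C9 and C10, joined by a drawn double bond. C9 stands next to C4 and bears the phenyl group, while C10 stands next to C11 and bears a hydrogen. The remaining bridge is C8 and C6, also joined by a drawn double bond. C8 stands next to C4 and bears the chlorine, while C6 stands next to C11 and bears a hydrogen.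

The reacting atoms therefore differ in their surroundings. C4 has the phenyl-bearing C9 and the chlorine-bearing C8 as neighbours, along with the carbonyl carbon C7. C11 has the two hydrogen-bearing carbons C10 and C6 as neighbours, along with the ring oxygen O3.

Two bonds break, C4-C7 and C11-O3, and no bond forms between atoms that were apart in the reactant. C7 keeps its carbonyl oxygen and O3 and leaves with them as `O=[C:7]=[O:3]`, in which O3-C7 rises to a double bond. The carbons left behind, C4, C9, C10, C11, C6 and C8, make up the benzene ring of `Cl[c:8]1[cH:6][cH:11][cH:10][c:9](-c2ccccc2)[cH:4]1`. In that ring, C4-C9, C4-C8, C10-C11 and C11-C6, all drawn single in the reactant, gain double-bond character. C9-C10 and C8-C6, drawn double in the reactant, become bonds of the same benzene ring. The phenyl group stays on C9 and the chlorine stays on C8, and C4 stands between those two carbons in the product.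

Counted from the minimum at the reactant end of the path, the energies are electronic, at B3LYP-D3(BJ)/def2-SVP in the gas phase; how far a bond has come is measured by the share made of its change in Wiberg bond order from end to end of the path. 12.8 kcal/mol is the barrier, -52.7 kcal/mol the reaction energy. The saddle point has C4-C7 at 1.71 Å (bond order 0.69) and C11-O3 at 1.94 Å (bond order 0.44). 36%: so far, on the mean, the two breaking bonds have come at the saddle point; over 372 steps of the class, computed alike, the median is 39%, and the middle eight tenths run from 36% to 41%: this step lies at the lower edge of that span, within a point of its end. Up to a reaction energy of -53.4 kcal/mol, their median, these steps make up the more downhill half, with saddle points at a median of 39%; the other half at 39%: within a point of each other: in this class the two halves do not part; this step is of the less downhill half. Three classes computed alike, in the order of their median reaction energies, each with that median and with the median of how far the bonds have come at its saddle points: this step's class, 372 steps: -53.4 kcal/mol, 39%; a haloboration of an alkyne, boron and the halogen adding to one side over four centres, 35 steps: -12.2 kcal/mol, 41%; a Cope rearrangement, 509 steps: -2.0 kcal/mol, 49%. In 0 of every 100 steps of this step's class the bond that stands in C4-C7's place is further along at the saddle point than the one in C11-O3's, in 83 the other way round; in 17 the two are level or no call can be made; in this step C11-O3 is the further along. Eight of ten or more of the steps of this step's class keep within 3 points of its median; allow for as much on a next step of the class.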